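What changes in the step `C[N:4]=[N+:1]=[N-:2].CC[C:5](C(=O)OC)=[CH2:3]>>CC[C@@:5]1(C(=O)OC)[N:2]=[N:1][N:4](C)[CH2:3]1`, bond by bond, and what barrier does it have in two kinds of calculation? As drawn, from left to right, this step is a 1,3-dipolar cycloaddition of an azide to an alkene.

Two bonds have to be made, N4-C3 and N2-C5, and no bond breaks as drawn. N4-N1 drops to a single bond, C3-C5 drops to a single bond, and N1-N2 is drawn as a double bond on both sides of the arrow.

One partner, `C[N:4]=[N+:1]=[N-:2]`, is methyl azide: a chain of three nitrogens in the sequence N4, N1, N2, with a methyl group on N4. N1 carries the formal positive charge, N2 carries the formal negative charge, and N4 is formally neutral. The other partner, `[CH2:3]=[C:5](CC)C(=O)OC`, is an alkene with its double bond between C3 and C5. C3 is a methylene end with two hydrogens. C5 is the substituted end: it bears an ethyl group and a methyl ester group, attached through the carbonyl carbon of the ester, and it has no hydrogen.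

The two ends of the nitrogen chain meet the two ends of the alkene. N4, with its methyl group, is joined to the methylene carbon C3, and N2 is joined to the substituted carbon C5. N1 gains no new partner.

The product `CC[C@:5]1(C(=O)OC)[CH2:3][N:4](C)[N:1]=[N:2]1` has a new five-membered ring of three nitrogens and two carbons, and its formal charges are gone. N4 now bears its methyl group, N1 and C3, while C5 is a stereocentre bearing N2, C3, the ethyl group and the ester group.

Counted from the separated molecules: electronic energies, gas phase, geometries from B3LYP-D3(BJ)/def2-SVP throughout. At M06-2X/def2-TZVP this step's barrier is 18.1 kcal/mol, at ωB97M-V/def2-TZVP 15.7 kcal/mol: a move by -2.4 kcal/mol. In its class, 443 steps computed alike, the same change comes to -2.4 kcal/mol in the median and to between -2.7 kcal/mol and -1.9 kcal/mol in eight of ten: this step lies inside that span. The barrier at M06-2X/def2-TZVP with the class's median added came within 0.5 kcal/mol of the barrier at ωB97M-V/def2-TZVP in eight of ten or more of these steps: allow for as much on a next step of the class. On this step itself 18.1 kcal/mol with the median added gives 15.7 kcal/mol, 0.0 kcal/mol from the 15.7 kcal/mol at ωB97M-V/def2-TZVP: within that allowance.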